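`[CH:5]#[N+:6][CH2-:8].C[C:2](C)=[CH2:7]`

Two bonds have to be made here, C5-C2 and C8-C7, in the reaction as drawn: `[CH:5]#[N+:6][CH2-:8].C[C:2](C)=[CH2:7]>>C[C:2]1(C)[CH:5]=[N:6][CH2:8][CH2:7]1`. As drawn, from left to right, this step is a 1,3-dipolar cycloaddition of a nitrile ylide to an alkene.

Start with the ylide, `[CH:5]#[N+:6][CH2-:8]`, a chain of three heavy atoms: C5, N6 and C8. C5 is the carbon at one end of the chain. It carries one hydrogen and is tied to N6 by a triple bond. N6 stands in the middle, bears the formal positive charge and has no hydrogen of its own. C8 is a methylene end with two hydrogens, and it bears the formal negative charge.

The alkene is isobutene, `C[C:2](C)=[CH2:7]`, and its two ends differ. C2 carries two methyl groups and no hydrogen. C7 is a plain methylene end with two hydrogens. C2-C7 is the double bond that the ylide has to add across.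

Each partner brings two carbons to the new bonds. C5-C2 forms between the carbon with one hydrogen and the carbon with two methyl groups. C8-C7 forms between the two methylene carbons. Neither partner carries any further functional group, and the only heteroatom in the whole step is N6.

Now the bookkeeping on the bonds already there. C2-C7 drops to a single bond. The carbon-nitrogen triple bond of the ylide comes out as a double bond. N6-C8 is drawn as a single bond on both sides of the arrow. Nothing leaves: every atom of both partners ends up in the one product, and the two formal charges of the ylide are gone from the drawing.

The product, `C[C:2]1(C)[CH:5]=[N:6][CH2:8][CH2:7]1`, is a five-membered ring with one nitrogen. Three of its ring atoms come from the ylide and two from the alkene. Walking round it from C2, we meet C5, still with its one hydrogen and double-bonded to N6, then C8 and C7, both still methylene groups, and then C2 again. C2 ends up with four carbons on it and no hydrogen: its two methyl groups, C5 and C7.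

Counted from the complex of the two partners, the energies are electronic, at B3LYP-D3(BJ)/def2-SVP in the gas phase; how far a bond has come is measured by the share made of its change in Wiberg bond order from end to end of the path. The step has a barrier of 12.4 kcal/mol and a reaction energy of -63.3 kcal/mol. The saddle point has C5-C2 at 2.42 Å (bond order 0.23) and C8-C7 at 2.44 Å (bond order 0.26). On the mean the two forming bonds have come 25% of their way at the saddle point; the 166 steps of its class computed alike show a median of 23%, eight of ten between 17% and 27%: this step lies inside that span. Of these steps the half with a reaction energy of -61.9 kcal/mol or under has its saddle points at a median of 22%, the other half at 24%: in this class the bonds have come less far at the saddle points of the more downhill steps; this step is of the more downhill half. Its class beside two others computed alike, in the order of their median reaction energies; each gives that median and the median of how far the bonds have come at the saddle points: this step's own class, 166 steps: -61.9 kcal/mol, 23%; 142 steps of the kind a loss of carbon dioxide from a beta-lactone ([2+2] cycloreversion to an alkene): -14.7 kcal/mol, 59%; 408 steps of the kind a cheletropic loss of sulfur dioxide from a 3-sulfolene to a diene: +1.1 kcal/mol, 54%. On a next step of this step's class allow for 6 points to either side of the class's median: eight of ten or more of its steps lie within that; less far the more downhill that next step is. For steps of this kind the more reliable ωB97M-V/def2-TZVP puts the reaction energy about 8 kcal/mol lower than B3LYP-D3(BJ)/def2-SVP does, which would make it about -71 kcal/mol for this step. At ωB97M-V/def2-TZVP the median reaction energy for this step's class would be about -70 kcal/mol in place of -61.9 kcal/mol. At ωB97M-V/def2-TZVP the median reaction energy for the cheletropic loss of sulfur dioxide from a 3-sulfolene to a diene would be about +14 kcal/mol in place of +1.1 kcal/mol.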